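`FC(F)(F)c1ccc([N:6]=[N+:4]=[N-:1])cc1.CO[CH:2]=[CH2:5]`

Five atoms carry the whole change at the saddle point: N1, N4 and N6 of the azide and C2 and C5 of the alkene form the ring of reacting atoms there. The azide is `FC(F)(F)c1ccc([N:6]=[N+:4]=[N-:1])cc1`, in which N6 bears the aryl ring with its trifluoromethyl group, N4 is the central, formally positive nitrogen and N1 the terminal, formally negative one. The alkene is `CO[CH:2]=[CH2:5]`, with the methoxy group on C2 and a methylene end at C5. In the product `CO[C@H:2]1[N:1]=[N:4][N:6](c2ccc(C(F)(F)F)cc2)[CH2:5]1` the aryl-bearing N6 is joined to the methylene carbon and the terminal N1 to the carbon that holds the methoxy group. Two new bonds are needed: N6-C5 forms and N1-C2 forms. C5-C2 drops to a single bond, and so does N6-N4, while the formal charges of the azide vanish in the drawn product.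

The saddle point and the minima on both sides were optimised at B3LYP-D3(BJ)/def2-SVP in the gas phase; each further level is a single point on those geometries. How high is the climb to this saddle point, and how does the number depend on the level that is named with it? An energy needs its convention: barriers are counted from the separated molecules; unless something else is named they are given in electronic energy, in the gas phase, at B3LYP-D3(BJ)/def2-SVP. For the climb itself, on the geometries optimised at B3LYP-D3(BJ)/def2-SVP, the saddle point's and those of the minima on both sides, the barrier in electronic energy above the separated molecules in the gas phase comes to 16.9 kcal/mol at B3LYP-D3(BJ)/def2-SVP, 17.1 kcal/mol at PBE0-D3(BJ)/def2-SVP and 19.6 kcal/mol at PBE0-D3(BJ)/def2-TZVP.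

What does the cycloaddition release between the two sides? At the geometry's own level the calculation finds a reaction energy in electronic energy between the separate, relaxed molecules of the two sides at B3LYP-D3(BJ)/def2-SVP in the gas phase that comes to -26.7 kcal/mol. The second level yields a reaction energy in electronic energy between the separate, relaxed molecules of the two sides at PBE0-D3(BJ)/def2-SVP//B3LYP-D3(BJ)/def2-SVP in the gas phase that comes to -34.3 kcal/mol. With the third comes a reaction energy in electronic energy between the separate, relaxed molecules of the two sides at PBE0-D3(BJ)/def2-TZVP//B3LYP-D3(BJ)/def2-SVP in the gas phase that comes to -29.9 kcal/mol.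

There remain the shifts of the barrier against the geometry's own level, taken in the same order. Set against B3LYP-D3(BJ)/def2-SVP, PBE0-D3(BJ)/def2-SVP//B3LYP-D3(BJ)/def2-SVP moves the barrier, counted from the separated molecules, by 0.2 kcal/mol, which counts as about the same, both in electronic energy in the gas phase. Set against B3LYP-D3(BJ)/def2-SVP, PBE0-D3(BJ)/def2-TZVP//B3LYP-D3(BJ)/def2-SVP raises the barrier, counted from the separated molecules, by 2.7 kcal/mol, both in electronic energy in the gas phase.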